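We have three bonds to watch in `C[CH2:4][CH2:2][N:8](N)[CH:9]=[CH2:5]>>C[CH:4]=[CH2:2].N/[N:8]=[CH:9]/[CH3:5]`: C5-H4 forms, H4-C4 breaks and N8-C2 breaks. Let us read the reactant along the board. N8 carries three groups: an amino group, the propyl chain through C2, and the alkene through C9. H4 sits on C4, the carbon next to C2 in the chain, and C5 is the methylene end of the alkene. So H4 has to pass from C4 to C5, and the chain has to come away from N8. Then C4-C2 rises to a double bond, C9-N8 rises to a double bond, and C5-C9 drops to a single bond. One molecule goes in and two come out, `[CH2:2]=[CH:4]C` and `[CH3:5]/[CH:9]=[N:8]/N`. At the saddle point the reacting atoms form a ring of six atoms: H4, C4, C2, N8, C9 and C5.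

We take that saddle point and the minima on both sides as optimised at B3LYP-D3(BJ)/def2-SVP in gas phase, and every other level here is a single point on those geometries. How high is the barrier for this step? How far does that number differ from one level to the next? And what happens to the reaction energy?

Now we need energies. What follows is electronic energy at B3LYP-D3(BJ)/def2-SVP in the gas phase wherever nothing else is named, with each barrier counted from the minimum at the reactant end of the path. Our list of barriers opens with a barrier in electronic energy above the minimum at the reactant end of the path at B3LYP-D3(BJ)/def2-SVP in the gas phase that comes to 50.0 kcal/mol. Beside it we write a barrier in electronic energy above the minimum at the reactant end of the path at B3LYP/def2-SVP//B3LYP-D3(BJ)/def2-SVP in the gas phase that comes to 50.5 kcal/mol. The next line holds a barrier in electronic energy above the minimum at the reactant end of the path at M06-2X/def2-TZVP//B3LYP-D3(BJ)/def2-SVP in the gas phase that comes to 54.5 kcal/mol. The final line holds a barrier in electronic energy above the minimum at the reactant end of the path at ωB97M-V/def2-TZVP//B3LYP-D3(BJ)/def2-SVP in the gas phase that comes to 54.4 kcal/mol.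

Let us start a second list for the two ends of the path. It opens with a 7.7 kcal/mol reaction energy in electronic energy between the minima at the two ends of the path at B3LYP-D3(BJ)/def2-SVP in the gas phase. Beside it we write a 5.8 kcal/mol reaction energy in electronic energy between the minima at the two ends of the path at B3LYP/def2-SVP//B3LYP-D3(BJ)/def2-SVP in the gas phase. The next line holds a 7.7 kcal/mol reaction energy in electronic energy between the minima at the two ends of the path at M06-2X/def2-TZVP//B3LYP-D3(BJ)/def2-SVP in the gas phase. The final line holds a 6.7 kcal/mol reaction energy in electronic energy between the minima at the two ends of the path at ωB97M-V/def2-TZVP//B3LYP-D3(BJ)/def2-SVP in the gas phase.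

Now we go back to the barriers and take each single point in the same order, beside the level of the geometries. Set against B3LYP-D3(BJ)/def2-SVP, B3LYP/def2-SVP//B3LYP-D3(BJ)/def2-SVP moves the barrier, counted from the minimum at the reactant end of the path, by 0.5 kcal/mol, which counts as about the same, both in electronic energy in the gas phase. Next, set against B3LYP-D3(BJ)/def2-SVP, M06-2X/def2-TZVP//B3LYP-D3(BJ)/def2-SVP raises the barrier, counted from the minimum at the reactant end of the path, by 4.4 kcal/mol, both in electronic energy in the gas phase. And for the final line, set against B3LYP-D3(BJ)/def2-SVP, ωB97M-V/def2-TZVP//B3LYP-D3(BJ)/def2-SVP raises the barrier, counted from the minimum at the reactant end of the path, by 4.4 kcal/mol, both in electronic energy in the gas phase.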